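Which bonds have to be made and broken in `C[Se@@:6](=[O:3])[C@:9]1(c2ccccc2)CCC[CH2:1]1>>C[Se:6][OH:3].c1ccc([C:9]2=[CH:1]CCC2)cc1`? As drawn, from left to right, this step is a selenoxide syn elimination. You make one bond, H1-O3, and you break two, H1-C1 and C9-Se6. What is the starting molecule? It is `C[Se@@](=O)C1(c2ccccc2)CCCC1`, a selenoxide whose selenium, Se6, bears a methyl group, the doubly bonded oxygen O3 and the ring carbon C9. That ring is a cyclopentane, with five carbons. And what sits on the carbons involved? C9 is quaternary: it carries Se6, a phenyl group and two ring neighbours, one of which is C1. C1 is a ring methylene, and H1 is one of its two hydrogens. What do you get at the end? Two molecules. One is `C[Se:6][OH:3]`, where O3 now bears the former H1 as a hydroxyl group on Se6. The other is `[CH:1]1=[C:9](c2ccccc2)CCC1`, a phenylcyclopentene, where C1-C9 rises to a double bond, C9 bears the phenyl group and C1 has one hydrogen left. Barriers from the reactant at its lowest located minimum, in electronic energy, in the gas phase, on geometries optimised at B3LYP-D3(BJ)/def2-SVP. Between B3LYP-D3(BJ)/def2-SVP and B3LYP-D3(BJ)/def2-TZVP this step's barrier moves by +2.7 kcal/mol: from 13.7 kcal/mol to 16.4 kcal/mol. In its class, 67 steps computed alike, the same change comes to +2.6 kcal/mol in the median and to between +1.8 kcal/mol and +3.2 kcal/mol in eight of ten: this step lies inside that span. For a next step of this class computed alike, add the class's median to its barrier at B3LYP-D3(BJ)/def2-SVP and allow 0.8 kcal/mol either way for the barrier at B3LYP-D3(BJ)/def2-TZVP: it held in eight of ten or more of these steps. With nothing added this step's barriers at B3LYP-D3(BJ)/def2-SVP and at B3LYP-D3(BJ)/def2-TZVP lie 2.7 kcal/mol apart; the class's median added gives a sum of 16.3 kcal/mol, 0.1 kcal/mol away: within the allowance. The 67 steps counted do not include this step. B3LYP-D3(BJ)/def2-TZVP puts this step's barrier too low: on the same geometries ωB97M-V/def2-TZVP gives 24.1 kcal/mol.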